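What sits on the atoms that react? The reactant `O=[C:7]1[CH2:5][C@H:3](c2ccoc2)[O:4]1` is a four-membered cyclic ester with a furan ring as its only substituent. C3 carries that furan ring and one hydrogen. O4 links C3 to C7, and C7 also carries the carbonyl oxygen. C5 is a methylene group, joined to both C7 and C3.

Which bonds have to change? The ring comes apart across two opposite sides. C5-C3 breaks and O4-C7 breaks. C5-C7 rises to a double bond, and so does C3-O4. One fragment is the ketene `[CH2:5]=[C:7]=O`, made of C5, C7 and the carbonyl oxygen. The other is the aldehyde `[O:4]=[CH:3]c1ccoc1`, made of C3, O4 and the furan ring.

What would one expect from these structures? The forecaster pictured the step as the reverse of a ketene adding to a carbonyl group, and it reasoned that such additions run through a single transition state. The ring should therefore open in one stage through one saddle point. The forecaster reasoned that C5-C3 should change first. It argued that the furan ring should stabilize positive character on C3, and that O4-C7 would be released only once the carbon skeleton had parted. The forecaster also reasoned that trading two ring bonds for two double bonds should cost energy, so the transition state should be late and resemble the products. It expected this late geometry to push the barrier up, and it expected the furan ring to lower the barrier somewhat.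

Where do the atoms stand near the start of the stretch in which the bonds change? Unless something else is named, an energy here is an electronic energy at B3LYP-D3(BJ)/def2-SVP in the gas phase, and a barrier is counted from the minimum at the reactant end of the path. Bond orders are Wiberg bond orders in the IAO basis. The two ring bonds C5-C3 and O4-C7 are the ones to look at. 3% into the stretch of the path in which the bonds change, the electronic energy at B3LYP-D3(BJ)/def2-SVP in the gas phase stands at 16.2 kcal/mol above the minimum at the reactant end of the path; C5-C3 is 1.70 Å long (bond order 0.91), O4-C7 is 1.39 Å long (0.98).

Where along this stretch does the top of the path lie? The transition state lies at 55% of the stretch of the path in which the bonds change. The blind forecast that the transition state would be late does not hold: judged by how far the bond changes have come, the transition state is central.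

How high is that top? Crossing the saddle point takes a 45.7 kcal/mol barrier in electronic energy above the minimum at the reactant end of the path at B3LYP-D3(BJ)/def2-SVP in the gas phase. The same saddle point carries a 52.8 kcal/mol barrier in electronic energy above the minimum at the reactant end of the path at ωB97M-V/def2-TZVP//B3LYP-D3(BJ)/def2-SVP in the gas phase. On the height of the climb, the blind forecast of 44.0 kcal/mol for the barrier in electronic energy above the minimum at the reactant end of the path at B3LYP-D3(BJ)/def2-SVP in the gas phase was 1.7 kcal/mol too low, which counts as a hit.

What is left of the ring on the far side of the saddle point? The same two ring bonds are again the ones to look at, now on the way down toward the two fragments. 73% into the stretch of the path in which the bonds change, the electronic energy at B3LYP-D3(BJ)/def2-SVP in the gas phase stands at 42.4 kcal/mol above the minimum at the reactant end of the path; C5-C3 is 2.58 Å long (bond order 0.12), O4-C7 is 1.82 Å long (0.35).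

Do C5-C3 and O4-C7 change in one sweep or one after the other? Each bond can be placed on the stretch by the point at which its change is half complete. C5-C3 is half changed at 43% of the stretch of the path in which the bonds change, and O4-C7 is half changed at 62% of that stretch. The saddle point itself can be compared as well: at the transition state, O4-C7 is less advanced than C5-C3. As for the form of the path, the blind forecast that the path would run in one stage holds: along the path the bonds change in one stage. The forecast that C5-C3 would change before O4-C7 along the path has the numbers leaning in its favor: they put C5-C3 ahead, though not by enough on every measure for a firm call.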